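Look at `COC(=O)C[C:4]#[N+:2][S-:9].c1csc([C:8]#[CH:5])c1>>COC(=O)C[c:4]1[n:2][s:9][cH:5][c:8]1-c1cccs1` and ask which bonds have to be made and which have to be broken. Two bonds form: C4-C8 and S9-C5. No bond breaks outright. What about the old bonds at those atoms? C4-N2 is drawn as a triple bond on the left, and C8-C5 is drawn as a triple bond as well; on the right, each of them is a bond inside a ring. So you have four bonds to watch, two new ones and two that stay in place with a changed order.

Now, who is who? The left-hand partner is a chain: an ester group, a methylene, then C4, N2 and S9, linked in that sequence. You see a formal plus on N2 and a formal minus on S9. S9 has no other neighbour, and C4 has the methylene as its other neighbour. The other partner is an alkyne with a thiophene ring at one end. C8 carries that ring, and C5 carries the hydrogen.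

Which end of the alkyne goes to which end of the chain? The labels tell you: C4 bonds to C8, the carbon with the thiophene ring, and S9 bonds to C5, the carbon with the hydrogen.

What does that make? The product holds a five-membered ring with one sulfur, one nitrogen and three carbons, an isothiazole. Walk round it: C4, N2, S9, C5, C8, and back to C4. The methylene with its ester stays on C4, the thiophene ring stays on C8, and C5 keeps its hydrogen. The product carries no formal charges as drawn. The ester group and the thiophene ring have no changing bond in this step.

No structure was relaxed in a solvent: each number there rests on single points at the gas-phase geometries and is set against the gas phase; energies are electronic, at B3LYP-D3(BJ)/def2-SVP, the barrier counted from the complex of the two partners; 0.5 kcal/mol or less counts as about the same. The calculation gives this step a barrier of 13.9 kcal/mol in the gas phase. The conductor-like model raises the barrier by 1.9 kcal/mol in acetonitrile and raises it by 1.0 kcal/mol in toluene. SMD raises the barrier by 2.1 kcal/mol in acetonitrile and raises it by 1.3 kcal/mol in toluene. The conductor-like model and SMD lie within 0.5 kcal/mol of each other in the barrier, for each solvent. The charges are IAO charges. The labelled atoms are C4, N2 and S9 of the chain and the alkyne carbons C8 and C5; C4-C8 and S9-C5 are the new bonds, and C4-N2 and C8-C5 are the drawn triple bonds that become ring bonds. Signs aside, the labelled atoms bear about as much charge at the transition state as at the reactant end of the path. Of every 100 steps computed alike whose labelled atoms bear about as much charge, signs aside, at the transition state, acetonitrile in the conductor-like model lowers the barrier in 46, leaves it about the same in 36 and raises it in 18: this step is one of the 18 with the higher barrier; in SMD acetonitrile raises this step's barrier.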